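`O=[N+]([O-])c1cccc([C@H:8]2[CH:6]=[CH:1][CH2:7][S@@:9](=O)[O:3]2)c1>>O=[N+]([O-])c1cccc(/[CH:8]=[CH:6]/[CH:1]=[CH2:7])c1.O=[S:9]=[O:3]`

`COC(=O)c1ccc([C@H:8]2[CH:6]=[CH:1][CH2:7][S@@:9](=O)[O:3]2)cc1>>COC(=O)c1ccc(/[CH:8]=[CH:6]/[CH:1]=[CH2:7])cc1.O=[S:9]=[O:3]`

Read from left to right, both reactions drawn here are of one class: each is a retro-hetero-Diels-Alder loss of sulfur dioxide from a sultine to a diene.

The single change between the two structures is the group on C8. In the 3-nitrophenyl member, C8 carries a benzene ring with a nitro group meta to C8; in the 4-(methoxycarbonyl)phenyl member, it carries a benzene ring with a methyl ester group para to C8. The rest of each drawing is the same. Each molecule is a six-membered sultine, with the ring atoms C8, C6, C1, C7, S9 and O3 going round. C8 holds the aryl group and one hydrogen, and is bonded to O3 and C6. C6 and C1 share the ring double bond. C7 is a methylene between C1 and S9. S9 carries an exocyclic oxygen beside O3.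

In both members, C7-S9 and C8-O3 break, and the ring opens into two molecules. C7-C1 rises to a double bond, C6-C8 rises to a double bond, C1-C6 drops to a single bond, and O3-S9 rises to a double bond. The changed group sits directly on a reacting atom: C8 is one end of a breaking bond, while the nitro or ester group stands on the benzene ring, away from the reacting atoms.

Each member gives sulfur dioxide, built from S9, O3 and the exocyclic oxygen, and an open-chain diene with C8, C6, C1 and C7 in a row, the aryl group on C8 and a terminal methylene at C7, drawn trans across C6-C8.

One set of geometries, from B3LYP-D3(BJ)/def2-SVP, serves both levels; both members' barriers are counted from the reactant at its lowest located minimum; the barriers are told in electronic energy, in the gas phase; gaps of 1.0 kcal/mol or less are left uncalled. At B3LYP-D3(BJ)/def2-SVP the barrier is 17.2 kcal/mol for the 3-nitrophenyl member and 16.5 kcal/mol for the 4-(methoxycarbonyl)phenyl member: 0.7 kcal/mol apart, and so too close to call. The 3-nitrophenyl member comes to a barrier of 11.9 kcal/mol at B3LYP-D3(BJ)/def2-TZVP, the 4-(methoxycarbonyl)phenyl member to one of 10.8 kcal/mol: the 4-(methoxycarbonyl)phenyl member has the lower one, by 1.1 kcal/mol. The 3-nitrophenyl member's barrier moves by -5.3 kcal/mol from B3LYP-D3(BJ)/def2-SVP to B3LYP-D3(BJ)/def2-TZVP, the 4-(methoxycarbonyl)phenyl member's by -5.7 kcal/mol; the gap between the two, counted as the 4-(methoxycarbonyl)phenyl member's barrier less the 3-nitrophenyl member's, changes from -0.7 kcal/mol to -1.1 kcal/mol, by 0.4 kcal/mol. With 240 pairs of 221 reactions of this class counted, a barrier's move has a median size of 4.4 kcal/mol, a gap's move one of 0.3 kcal/mol, and eight of ten gaps move by no more than 1.0 kcal/mol; 117 of the pairs have a gap that is called at B3LYP-D3(BJ)/def2-SVP: at B3LYP-D3(BJ)/def2-TZVP the order is kept in 105 of these, turned round in none and too close to call in 12; the count holds this pair too. With a further pair of the class in view, the gap at B3LYP-D3(BJ)/def2-TZVP is usually found within 1.0 kcal/mol of the gap at B3LYP-D3(BJ)/def2-SVP; a barrier by itself moves by 4.4 kcal/mol in the median, at least twice as far as a gap (0.3 kcal/mol); the 1.0 kcal/mol comes from the spread of the gaps' moves and holds nothing of the error of either level. Worked on this pair: a move of 0.4 kcal/mol, within the 1.0 kcal/mol that eight of ten keep; too close to call at B3LYP-D3(BJ)/def2-SVP, the pair's order is called at B3LYP-D3(BJ)/def2-TZVP: the 4-(methoxycarbonyl)phenyl member has the lower barrier.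

How often such an estimate holds was counted on some computed cases of the class; for further cases it may hold less often.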